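`Clc1ccc(-c2ccccc2[C:4]2=[CH:5][C:3](=[O:10])[C:1](=[O:6])[O:9]2)cc1`

Both reactants are built on a five-membered ring with two adjacent carbonyl groups. The ring runs through O9, C1, C3, C5 and C4, with a double bond between C4 and C5. C4 carries a benzene ring, and the ortho position of that ring holds the one group that varies: 4-chlorophenyl in `[O:10]=[C:3]1[CH:5]=[C:4](c2ccccc2-c2ccc(Cl)cc2)[O:9][C:1]1=[O:6]`, 1,3-dioxolan-2-yl in `[O:10]=[C:3]1[CH:5]=[C:4](c2ccccc2C2OCCO2)[O:9][C:1]1=[O:6]`. Neither group sits on a reacting atom or next to one; two carbons of the benzene ring stand between the group and C4. In both reactions O9-C1 and C1-C3 break, C1 departs with O6 as carbon monoxide, C1-O6 rises to a triple bond, O9-C4 and C3-C5 rise to double bonds and C5-C4 drops to a single bond.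

The forecaster reasoned that the varied group could reach C4 only through conjugation of the benzene ring and through a twist of that ring. It reasoned that both groups would twist the ring to a similar extent. It judged that neither group would have a strong effect at C4. Both were expected to act in the same direction by a comparable small amount. The forecaster concluded that the two barriers would be the same, with a slight gap between them.

Unless something else is named, an energy here is an electronic energy at ωB97M-V/def2-TZVP on geometries from B3LYP-D3(BJ)/def2-SVP in the gas phase, and a barrier is counted from the reactant at its lowest located minimum. Turning to the barriers: the blind forecast that the two barriers would come out about the same does not hold: the barrier in electronic energy above the reactant at its lowest located minimum at ωB97M-V/def2-TZVP//B3LYP-D3(BJ)/def2-SVP in the gas phase for the 4-chlorophenyl member, 27.8 kcal/mol, is lower than that for the 1,3-dioxolan-2-yl member, 29.1 kcal/mol. The blind forecast of 0.5 kcal/mol for the gap between the two barriers in electronic energy above the reactant at its lowest located minimum at ωB97M-V/def2-TZVP//B3LYP-D3(BJ)/def2-SVP in the gas phase came out 0.8 kcal/mol too small. Set side by side, the barrier in electronic energy above the reactant at its lowest located minimum at ωB97M-V/def2-TZVP//B3LYP-D3(BJ)/def2-SVP in the gas phase of the 4-chlorophenyl member lies 1.3 kcal/mol below that of the 1,3-dioxolan-2-yl member.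

The next question concerns the two bonds to C1 that break in each member. The bond orders are of Wiberg's kind, in the IAO basis, at B3LYP-D3(BJ)/def2-SVP. O9-C1 is further along than C1-C3 at the transition state of the 4-chlorophenyl member, and at the transition state of the 1,3-dioxolan-2-yl member, C1-C3 is less advanced than O9-C1. Across the pair, the two members are about the same in the mean share of their change in bond order that the two breaking bonds have made, the share of its change in bond order that O9-C1 has made, the share of its change in bond order that C1-C3 has made and the synchronicity, all at the transition state. The transition state is late in both members. Where the step ends, the reaction energy in electronic energy between the separate, relaxed molecules of the two sides at ωB97M-V/def2-TZVP//B3LYP-D3(BJ)/def2-SVP in the gas phase for the 1,3-dioxolan-2-yl member, 14.4 kcal/mol, and that for the 4-chlorophenyl member, 13.6 kcal/mol, are about the same. One further comparison of barriers belongs here: the barrier in electronic energy above the reactant at its lowest located minimum at B3LYP-D3(BJ)/def2-SVP in the gas phase for the 1,3-dioxolan-2-yl member, 29.9 kcal/mol, is higher than that for the 4-chlorophenyl member, 28.3 kcal/mol.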